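The 4-methoxyphenyl member: `COc1ccc([C@H:6]([CH2:3][CH:5]=[CH2:8])[CH:7]=[CH2:1])cc1>>COc1ccc(/[CH:6]=[CH:7]/[CH2:1][CH2:8][CH:5]=[CH2:3])cc1`

The phenoxy member: `c1ccc(O[C@H:6]([CH2:3][CH:5]=[CH2:8])[CH:7]=[CH2:1])cc1>>c1ccc(O/[CH:6]=[CH:7]/[CH2:1][CH2:8][CH:5]=[CH2:3])cc1`

Taken from left to right as drawn, each of the two reactions is a Cope rearrangement.

The single change between the two structures is the group on C6: a 4-methoxyphenyl ring in the 4-methoxyphenyl member, bonded to C6 through a ring carbon, and a phenoxy group in the phenoxy member, bonded to C6 through its oxygen. In the 4-methoxyphenyl member the methoxy group sits further off, on the ring carbon opposite the one bonded to C6.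

Left-hand side, both members: C6 carries that group, one hydrogen, a vinyl arm made of C7 and C1, and an allyl arm made of C3, C5 and C8. Right-hand side, both members: an open chain of C3, C5, C8, C1, C7 and C6, in that order, with the group on C6.

The bond changes are the same in both. C8-C1 forms and C3-C6 breaks. C5-C3 rises to a double bond, and C6-C7 rises to a double bond. C8-C5 drops to a single bond, and C7-C1 drops to a single bond. On each side, then, the group sits directly on an atom whose bonds change.

A reaction energy is, for both members, the difference between the reactant and the product, each at its lowest located minimum, left-hand side subtracted from right-hand side; reaction energies are ranked with their signs, the more negative being the lower, and not ranked at 1.0 kcal/mol or less apart; gas phase and electronic energy are common to the four reaction energies; reactants and products keep the structures optimised at B3LYP-D3(BJ)/def2-SVP, at whichever level their energy is computed.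

At B3LYP/def2-SVP the 4-methoxyphenyl member shows a reaction energy of -8.1 kcal/mol, the phenoxy member one of -3.0 kcal/mol: the 4-methoxyphenyl member is lower in reaction energy by 5.1 kcal/mol.

At B3LYP-D3(BJ)/def2-SVP the reaction energy of the 4-methoxyphenyl member is -6.0 kcal/mol and that of the phenoxy member -2.4 kcal/mol: a difference of 3.6 kcal/mol, and the 4-methoxyphenyl member lies lower.

The difference, the phenoxy member's reaction energy less the 4-methoxyphenyl member's, is itself a reaction energy: that of a formal exchange, the phenoxy member's reaction run forwards and the 4-methoxyphenyl member's run backwards.

From B3LYP/def2-SVP to B3LYP-D3(BJ)/def2-SVP, +2.1 kcal/mol is the shift of the 4-methoxyphenyl member's reaction energy and +0.6 kcal/mol that of the phenoxy member's: the difference goes from +5.1 kcal/mol to +3.6 kcal/mol, a change of 1.5 kcal/mol.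

Within the class (265 counted pairs from 208 reactions), the median shift of a reaction energy is 1.2 kcal/mol in size, the median change of a difference 0.9 kcal/mol; eight in ten differences change by 1.6 kcal/mol or less; for the 212 pairs that can be ranked at B3LYP/def2-SVP, the ranking at B3LYP-D3(BJ)/def2-SVP is the same in 169, reversed in 2 and too close to call in 41; this pair is one of the pairs counted for the class.

For a pair of the class that was not counted, estimate the difference at B3LYP-D3(BJ)/def2-SVP by the one at B3LYP/def2-SVP; eight times out of ten the two lie within 1.6 kcal/mol; the lower member stays the lower in 169 of 212 pairs that can be ranked; one reaction energy alone shifts by 1.2 kcal/mol in the median, more than the 0.9 kcal/mol of a difference but short of double; the 1.6 kcal/mol reflects how the differences scatter, not how accurate either level is.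

Held against that rule, this pair's difference changes by 1.5 kcal/mol, within the rule's 1.6 kcal/mol; and the 4-methoxyphenyl member keeps the lower reaction energy from B3LYP/def2-SVP to B3LYP-D3(BJ)/def2-SVP.

How often such an estimate holds was counted on some computed cases of the class; for further cases it may hold less often.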